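`C/[N+:5]([O-:9])=[CH:3]/C1CC1.CC(=O)[C:1]#[CH:7]`

Which bonds have to be made and broken at C3, C7, O9 and C1 in `C/[N+:5]([O-:9])=[CH:3]/C1CC1.CC(=O)[C:1]#[CH:7]>>CC(=O)[C:1]1=[CH:7][C@@H:3](C2CC2)[N:5](C)[O:9]1`?

As drawn, from left to right, this step is a 1,3-dipolar cycloaddition of a nitrone to an alkyne. Two bonds have to be made, C3-C7 and O9-C1, and none has to be broken outright. The left side holds two molecules. In the nitrone, N5 is doubly bonded to C3 and singly bonded to O9. N5 also carries a methyl group and the formal positive charge, O9 carries the formal negative charge, and C3 bears a hydrogen and a cyclopropyl ring. In the alkyne, C1 is triply bonded to C7; C1 bears an acetyl group, which makes this molecule a ketone, and C7 bears a hydrogen. The right side holds one molecule, with a five-membered ring made of C1, C7, C3, N5 and O9. C3-N5 drops to a single bond, and C7-C1 drops to a double bond. The drawing of the product has no formal charges: N5 has three single bonds, to the methyl group, C3 and O9. C3 now has four single bonds, to a hydrogen, the cyclopropyl ring, N5 and C7, and it is drawn as a stereocentre with a defined configuration.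

One set of geometries, optimised at B3LYP-D3(BJ)/def2-SVP, serves both levels; all energies are electronic energies in the gas phase; a reaction energy is the difference between the separate, relaxed molecules of the two sides. For this step the calculation gives a reaction energy of -46.1 kcal/mol at B3LYP/def2-SVP and of -53.5 kcal/mol at B3LYP-D3(BJ)/def2-SVP, a shift of -7.4 kcal/mol. Among the 416 steps counted for this class, the median shift is -6.9 kcal/mol and eight of ten fall between -8.7 kcal/mol and -5.4 kcal/mol; this step is among those counted and lies inside that span. Given a further step of the class, the estimate of the reaction energy at B3LYP-D3(BJ)/def2-SVP is the value at B3LYP/def2-SVP less 6.9 kcal/mol, usually to within 1.8 kcal/mol, as far as that span reaches from the median; such a margin covers the move from one level to the other and says nothing of the error left at the second. On this step: -46.1 kcal/mol less 6.9 kcal/mol gives -53.0 kcal/mol; the calculation at B3LYP-D3(BJ)/def2-SVP has -53.5 kcal/mol, 0.5 kcal/mol away, inside the margin.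

How often such an estimate holds was counted on some computed cases of the class; for further cases it may hold less often.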